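Read as drawn, the reacting atoms of `CCC(=O)c1cc[n:5]cc1.C[C:3](=[O:4])[O:9][OH:8]>>CCC(=O)c1cc[n+:5]([O-:8])cc1.C[C:3]([OH:4])=[O:9]` lie in two molecules: the ring nitrogen N5 of a pyridine, with a ring carbon on either side, and the terminal oxygen O8 of a peroxy acid group, which bears the hydrogen H8 and is bonded to O9.

The step drawn here, read from left to right, is an oxidation of a pyridine at nitrogen to its N-oxide by a peracid.

The pyridine carries one substituent, a propanoyl group, on the ring carbon opposite N5; the ketone carbon of that group is bonded directly to the ring, and an ethyl group completes it. N5 is bonded to its two ring neighbours alone and is drawn uncharged. The peracid is peracetic acid, with a methyl group on C3, a double bond from C3 to O4, a single bond from C3 to O9 and the peroxide link O8-O9.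

Two molecules stand on the product side. One is the oxidised pyridine, with O8 on N5, a positive formal charge on N5 and a negative formal charge on O8; it is neutral overall, and O8 has N5 as its only partner. The other is acetic acid, with the former H8 on O4 as its hydroxyl group and O9 as its carbonyl oxygen.

Two bonds are new on the product side, N5-O8 and H8-O4. Two are gone, O8-H8 and O8-O9. O8 passes from O9 to N5, and H8 passes from O8 to O4. Within the acid, O9-C3 rises to a double bond, and C3-O4 drops to a single bond.

By reaction energy is meant the difference between the separate, relaxed molecules of the two sides; both levels are run on one set of geometries, from B3LYP-D3(BJ)/def2-SVP; all energies are electronic energies in the gas phase. From B3LYP-D3(BJ)/def2-SVP to ωB97M-V/def2-TZVP this step's reaction energy goes from -28.3 kcal/mol to -23.2 kcal/mol, a shift of +5.1 kcal/mol. Within the class, over 58 counted steps, shifts run from +3.8 kcal/mol to +5.0 kcal/mol in eight cases of ten, with a median of +4.1 kcal/mol; this step is among those counted and lies over that span. Given a further step of the class, the reaction energy at ωB97M-V/def2-TZVP is estimated as the one at B3LYP-D3(BJ)/def2-SVP plus 4.1 kcal/mol, usually to within 0.9 kcal/mol (how far the span above reaches from its median); the margin tells how well the one level can stand in for the other in this class, not how accurate either is. This step by the rule: -28.3 kcal/mol plus 4.1 kcal/mol comes to -24.2 kcal/mol, where ωB97M-V/def2-TZVP gives -23.2 kcal/mol, 1.0 kcal/mol away, outside the margin.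

How often such an estimate holds was counted on some computed cases of the class; for further cases it may hold less often.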